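`Fc1c(F)c(F)c([N:9]=[N+:5]=[N-:7])c(F)c1F.CO/[CH:3]=[CH:4]/C#N`

Look at what stays the same in both reactions. The partner is `CO/[CH:3]=[CH:4]/C#N` each time: C3 carries the methoxy group and C4 the cyano group. Those two carbons meet the azide at its ends, N7 and N9, with N5 between them. Here is the pentafluorophenyl member as drawn: `Fc1c(F)c(F)c([N:9]=[N+:5]=[N-:7])c(F)c1F.CO/[CH:3]=[CH:4]/C#N>>CO[C@@H:3]1[N:7]=[N:5][N:9](c2c(F)c(F)c(F)c(F)c2F)[C@H:4]1C#N`. And here is the 4-cyanophenyl member: `N#Cc1ccc([N:9]=[N+:5]=[N-:7])cc1.CO/[CH:3]=[CH:4]/C#N>>CO[C@@H:3]1[N:7]=[N:5][N:9](c2ccc(C#N)cc2)[C@H:4]1C#N`. What can you read off these drawings? In each one, N9-C4 forms and N7-C3 forms, and the product carries a ring of five atoms: C3, N7, N5, N9 and C4.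

So what has changed? One group, the one on N9. Pentafluorophenyl stands there in one reaction and 4-cyanophenyl in the other. Notice where that puts the change: directly on an atom that gains a bond. N7, the other reacting end of the azide, lies two bonds away from N9, across N5.

That leaves you with some open questions. Does this swap touch the barrier at all? Does N9-C4, the bond on the changed atom, look any different at the transition state? And does anything reach N7-C3 at the other end?

Begin with the energy. A word on the convention: the level is ωB97M-V/def2-TZVP//B3LYP-D3(BJ)/def2-SVP in the gas phase, the energies are given in electronic energy and a barrier is counted from the separated molecules, unless something else is named. In the calculation, from the 4-cyanophenyl member to the pentafluorophenyl member the barrier in electronic energy above the separated molecules at ωB97M-V/def2-TZVP//B3LYP-D3(BJ)/def2-SVP in the gas phase goes down by 3.0 kcal/mol, from 25.7 kcal/mol to 22.7 kcal/mol.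

Now go to the transition states, and take the bond on the changed atom, N9-C4, beside the other new bond, N7-C3. In the optimised pentafluorophenyl structure, N9-C4 at the transition state of the pentafluorophenyl member, 2.10 Å, is longer than N7-C3, 2.02 Å. In the optimised 4-cyanophenyl structure, N9-C4 at the transition state of the 4-cyanophenyl member, 2.10 Å, is longer than N7-C3, 2.03 Å.

Next come the bond orders, and for these, the bond orders are of Wiberg's kind, in the IAO basis, at B3LYP-D3(BJ)/def2-SVP. How far has each new bond come, and how do the distances compare across the pair? Set side by side, the two members are about the same in the N9-C4 distance, the N7-C3 distance, the share of its change in bond order that N9-C4 has made and the share of its change in bond order that N7-C3 has made, all at the transition state.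

Where along the path does the saddle point stand in each reaction? The transition state is central in both members. And where does the step end? The reaction energy in electronic energy between the separate, relaxed molecules of the two sides at ωB97M-V/def2-TZVP//B3LYP-D3(BJ)/def2-SVP in the gas phase for the 4-cyanophenyl member, -21.2 kcal/mol, and that for the pentafluorophenyl member, -20.8 kcal/mol, are about the same.

One question remains: how far does the effect on the barrier hang on the method? You can judge that for yourself from the barriers at the level of the geometries: the barrier in electronic energy above the separated molecules at B3LYP-D3(BJ)/def2-SVP in the gas phase for the 4-cyanophenyl member, 20.0 kcal/mol, is higher than that for the pentafluorophenyl member, 17.4 kcal/mol.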